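Three methyl groups sit at the reacting atoms of `C/[N:9]=[C:1](\C)[C:3](=[O:6])[NH:5]C>>C[N:9]([C:1](C)=[C:3]=[O:6])[NH:5]C`: one on N9, one on C1 and one on N5. N5 also bears a hydrogen. The steps classed with this one are steps that start from one molecule, taken from a public data set and computed anew; they share one pattern of bonds with it: a nitrogen-nitrogen bond forms, a carbon-nitrogen bond breaks, a carbon-carbon single bond becomes a double bond and a carbon-nitrogen double bond becomes a single bond. Membership goes by the changing bonds and by which of them share an atom, not by what else the molecule bears; the largest member has 9 non-hydrogen atoms.

What is the reactant? It is a neutral open-chain molecule, with no ring as drawn. It holds two linked units: an imine, with N9 double-bonded to C1, and a secondary amide, with C3 as its carbonyl carbon, O6 as its oxygen and N5 as its nitrogen. C1 and C3 join the two units by a single bond.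

Which atoms gain and lose a bond? The N5-N9 bond forms and the N5-C3 bond breaks. The amide nitrogen is now bonded to the imine nitrogen in place of the carbonyl carbon.

What becomes of the chain between them? C3-C1 rises to a double bond, and C1-N9 drops to a single bond.

What is new in the product? It is an isomer of the reactant, a ketene with a hydrazine unit on C1. C3 now bears only C1 and O6, each by a double bond, and N9 bears three single bonds, to its methyl group, to C1 and to N5.

What shape do the reacting atoms take at the saddle point? N5, C3, C1 and N9 form a four-membered ring there, and O6 lies outside it.

In this class one molecule passes through the saddle point; its barriers here are measured from the minimum at the reactant end of the path, at B3LYP-D3(BJ)/def2-SVP, on that level's own geometries and harmonic frequencies, the gas ideal at 1 atm, 298.15 K. The Gibbs free energy of activation is the electronic barrier plus the changes in zero-point energy and thermal enthalpy, plus the entropy term, which is minus the temperature times the change in entropy. In free energy the barrier of this step reads 88.7 kcal/mol, in electronic energy 89.8 kcal/mol: they differ by the correction, -1.1 kcal/mol. Four in five of 56 counted steps of the class show a correction from -2.5 kcal/mol to -0.6 kcal/mol, median -1.5 kcal/mol; this step's correction lies inside that range. The rule to carry over: electronic barrier less 1.5 kcal/mol gives the barrier in free energy, within 1.0 kcal/mol for at least four in five counted steps. Here: 89.8 kcal/mol less 1.5 kcal/mol leaves 88.3 kcal/mol, against 88.7 kcal/mol computed: 0.4 kcal/mol apart, inside the margin.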